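The rings of this molecule, `[H]/N=C(/N)N1CCc2ccc(O[C@H](C(=O)O)c3ccc([O:4][CH:2]4[CH2:3][CH2:6][N:1](/[C:9](N)=[N:7]\[H])[CH2:8][CH2:5]4)cc3)cc2C1`, form a chain. At its far end sits a tetrahydroisoquinoline, a benzene ring fused to a saturated nitrogen ring, and that ring nitrogen carries an amidine group. From the benzene part, an ether oxygen leads to a carbon that holds a carboxylic acid and a further benzene ring. Through O4, placed opposite that carbon's link, this benzene ring joins C2 of a piperidine. The piperidine nitrogen, N1, lies across the ring from C2 and carries another amidine group through C9, with N7 as its imine nitrogen.

What happens here is a piperidine ring passing out of its chair. The atoms in motion are C6-C3-C2-C5-C8-N1, which is the whole ring. C3 and C5 flank C2, while C6 and C8 flank N1, and everything else in the molecule hangs from those opposite tips. The source of both energies and geometries is OrbMol v2, a neural network potential.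

The drawing leaves several things open. Which way does O4 point from C2 in the chair, axial or equatorial, and is that chair the lower of the pair? What shape does the ring reach at the far end of this step? Does the ring pucker deeply at the saddle point, or does it keep the depth of the chair? Does N1 stay flat about C9-N1 there, or does it bend? And how much energy does the fold cost, going and coming back?

Take the shapes first. The chair is the one in which O4 on C2 is axial. Whether this chair is the lower of the two was not computed. The ring begins as a chair and finishes as a twist-boat. At the transition state the ring's puckering amplitude comes to 0.57 Å; it is 0.56 Å in the chair and 0.75 Å in the twist-boat. At the transition state the departure from flat about C9-N1 comes to about 15°.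

The potential imitates ωB97M-V with def2-TZVPD. Now for the energies of the same path. Values are gas-phase electronic energy, counted from the starting minimum, unless said otherwise. The ring passes over a saddle point 6.1 kcal/mol above the start in electronic energy, and the same crossing carries a barrier of 6.8 kcal/mol in free energy at 298 K, low modes after Grimme. The path was followed from one starting conformer. The step ends 2.4 kcal/mol above its start in electronic energy, and in free energy at 298 K, the end minus the start is 2.5 kcal/mol. From the far minimum the ring faces a return barrier of 3.7 kcal/mol in electronic energy. The inverted chair lies beyond this step and was not computed.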